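In the reaction `CCC(=O)[C:6]1=[CH:1][CH2:8]N(C)[CH2:4]1>>CCC(=O)[c:6]1[cH:1][cH:8]n(C)[cH:4]1.[H][H]`, a propanoyl group stands on C6, and a nitrogen bearing a methyl group stands next to both C8 and C4. The reactant ring has five members: the nitrogen, C4, C6, C1 and C8, in that order around the ring. As drawn, the ring's one double bond joins C6 to C1, so C6 carries the carbonyl carbon of the propanoyl group and no hydrogen, while C1 carries one hydrogen. C8 and C4 are the two methylene carbons of the ring; C8 is joined to C1 and C4 to C6. The hydrogens in play are H8 on C8 and H4 on C4, one from each methylene carbon, and the two carbons that hold them are separated by the nitrogen alone. Two bonds to hydrogen break, H8-C8 and C4-H4, and one new bond forms, H8-H4, so the reactant sheds one hydrogen molecule. The carbon skeleton changes as well: C8-C1 rises to a double bond, C6-C4 rises to a double bond, and C1-C6 drops to a single bond. What stands on the right of the arrow is a pyrrole ring, carrying the same methyl group on the nitrogen and the same propanoyl group on C6. Neither group has a bond among those that change. All of these changes belong to one step, with one saddle point between the reactant and the two products. The structures name the bonds, and the height of that saddle point is the question they leave to the calculation.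

Energies are electronic, at B3LYP-D3(BJ)/def2-SVP; the barrier is counted from the minimum at the reactant end of the path; each number in a solvent rests on single points at the gas-phase geometries and is set against the gas phase; 0.5 kcal/mol or less counts as about the same. For this step the calculation finds a barrier of 44.7 kcal/mol in the gas phase. The two hydrogens of this step begin on C8 and C4 and end as the one molecule H8-H4. With the conductor-like model, acetonitrile lowers the barrier by 0.9 kcal/mol; toluene lowers it by 0.5 kcal/mol: the second counts as about the same as in the gas phase. At C6, the atom that bears the propanoyl group, C1-C6 drops to a single bond and C6-C4 rises to a double bond. With SMD, acetonitrile lowers the barrier by 0.6 kcal/mol; toluene lowers it by 0.1 kcal/mol: the second counts as about the same as in the gas phase. For each solvent the two continuum models, the conductor-like one and SMD, give barriers within 0.5 kcal/mol of each other. Charges are IAO charges. The named atoms are the ring carbons C1, C4, C6 and C8 and the hydrogens H4 and H8: H8-C8 and C4-H4 break, H8-H4 forms, C8-C1 and C6-C4 rise to double bonds, and C1-C6 drops to a single bond. Signs aside, the named atoms bear 0.21 e less charge at the transition state than at the reactant end of the path. Take 100 steps computed alike whose named atoms bear over 0.10 e less charge, signs aside, at the transition state: acetonitrile in the conductor-like model lowers the barrier in 31 of them, leaves it about the same in 35 and raises it in 34; this step is among the 31 with the lower barrier; in SMD acetonitrile lowers this step's barrier.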